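I begin with what the forecaster had. It had the drawn structures, the list of bonds that change, the level and the medium. It had nothing that a calculation gives.

I write the step down for myself: `N[O:6][C:9](=[O:5])[CH2:2]N>>[O+:5]#[C-:9].N[O:6][CH2:2]N`. The reactant is `N[CH2:2][C:9](=[O:5])[O:6]N`. C9 is the carbonyl carbon. It is bonded to O5, to O6 and to the methylene carbon C2. C2 bears an amino group. O6 bears an amino group too. On the product side stand two molecules, `[C-:9]#[O+:5]` and `N[CH2:2][O:6]N`. I read the changes off the drawing. C2-C9 breaks. C9-O6 breaks. C2-O6 forms. The reacting atoms C2, C9 and O6 make a ring of three atoms at the saddle point.

Now the reasoning toward the barrier. The forecaster reasoned that this is a shift of an alkyl carbon from carbon to oxygen with loss of a small molecule. It reasoned that such a shift in a ring of three atoms should be costly. The forecaster thought that the amino group on C2 would stabilise positive character on the migrating carbon. It thought that the amino group on O6 would weaken C9-O6 and leave the reactant with a weaker ester stabilisation. The forecaster expected some help from the strong bond of the carbon monoxide that is made. It concluded that the substituents should bring the cost below that of a plain ester.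

Next the geometry. The forecaster pictured C2 roughly in the middle between C9 and O6. It expected C2-C9 to be stretched and C2-O6 to be somewhat the shorter of the two. The forecaster judged that breaking and making would be comparably advanced, and it guessed a central transition state.

I commit to that and turn to the calculation. I take the geometry before anything else. The saddle point has C2-O6 at 2.47 Å and C2-C9 at 2.31 Å and C9-O6 at 1.74 Å at the transition state.

How far has each bond come? A convention is needed here: bond orders are Wiberg bond orders in the IAO basis and charges are IAO charges, at B3LYP-D3(BJ)/def2-SVP on the data set's geometries. On the forming bond: C2-O6 has made 18% of its change in bond order at the transition state. On the two breaking bonds: C2-C9 has made 72% of its change in bond order, and C9-O6 has made 46% of its change in bond order. I set the forming bond against each of them: at the transition state, C2-O6 is less advanced than C2-C9, and C9-O6 is further along than C2-O6 at the transition state. So breaking is further ahead of making than the forecaster expected when it judged them comparably advanced. As one figure for the three: on average the three forming and breaking bonds stand at 45% of their change in bond order at the transition state. The calculation also gives a synchronicity of 0.70 at the transition state.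

Now I need energies, and their convention: energies are given in electronic energy at B3LYP-D3/TZVP in the gas phase, unless something else is named, and a barrier is counted from the reactant as the data set optimised it on its own. The energies are the RGD1 data set's own, at B3LYP-D3/TZVP; the set assigned the saddle point to this reaction with a trained classifier and reports no path followed from it at a DFT level; bond orders and charges are ours, at B3LYP-D3(BJ)/def2-SVP on the data set's geometries. The calculation gives an 83.3 kcal/mol barrier in electronic energy at B3LYP-D3/TZVP in the gas phase (above the reactant as the data set optimised it on its own). Between the two sides it gives a reaction energy in electronic energy at B3LYP-D3/TZVP in the gas phase (between the molecules of the two sides, each as the data set optimised it on its own) that comes to 23.5 kcal/mol. For the way back it gives a reverse barrier of 59.7 kcal/mol in electronic energy at B3LYP-D3/TZVP in the gas phase (above the separate products, each as the data set optimised it on its own).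

Now the verdicts, item by item. On the forming bond: the blind forecast of 1.95 Å for C2-O6 at the transition state was 0.52 Å too short. On the carbon-carbon bond: the forecast of 2.15 Å for C2-C9 was 0.16 Å too short. On the place of the saddle point: the blind forecast that the transition state would be central holds: this is a central transition state. On the height: the blind forecast of 58.0 kcal/mol for the barrier in electronic energy at B3LYP-D3/TZVP in the gas phase (above the reactant as the data set optimised it on its own) was 25.3 kcal/mol too low.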